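`C[C:3]1(C)[O:1][CH:2]=[C:5]1C#N>>C[C:3](C)=[C:5](C#N)[CH:2]=[O:1]` and `C[C:3]1(C)[O:1][CH:2]=[C:5]1C(=O)C(F)(F)F>>C[C:3](C)=[C:5](C(=O)C(F)(F)F)[CH:2]=[O:1]`.

The pair shown is made of two reactions of a single class: from left to right as drawn, a four-electron ring opening of a 2H-oxete each time.

The single change between the two structures is the group on C5: the cyano member has a cyano group there, and the trifluoroacetyl member has a trifluoroacetyl group, bonded through its carbonyl carbon. The left-hand side of each reaction is a four-membered ring of one oxygen and three carbons. In ring order the atoms are O1, C2, C5 and C3; C3 bears two methyl groups and C2 bears one hydrogen. The right-hand side of each reaction is an open chain, with an aldehyde at one end and a carbon bearing the two methyl groups at the other. The bond changes are the same for both members. O1-C3 breaks, and the ring is gone. O1-C2 is a double bond on the right-hand side, the carbonyl of the aldehyde. C5-C3 is a double bond on that side too, a carbon-carbon double bond that the left-hand side lacks. C2-C5 drops to a single bond. On the left-hand side and on the right-hand side, the changed group stands on C5, itself an atom whose bonds change. C2 and C3 are next to that atom, and O1 is further off.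

Neither the level nor the medium changes: each number is a reaction energy at B3LYP-D3(BJ)/def2-SVP in the gas phase; the same structures, optimised at B3LYP-D3(BJ)/def2-SVP, are used for both kinds of energy, and the harmonic frequencies come from that level; two reaction energies within 1.0 kcal/mol of each other are too close to call; otherwise the more negative one is named as the lower; for both members the reaction energy is taken between the reactant and the product, each at its lowest located minimum, right-hand side less left-hand side; the conditions behind a free energy are an ideal gas at 1 atm for each molecule, and 298.15 K.

Taken in electronic energy, the reaction energy is -22.1 kcal/mol in the cyano member's case and -13.3 kcal/mol in the trifluoroacetyl member's: a difference of 8.8 kcal/mol, and the cyano member lies lower.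

In free energy, -24.1 kcal/mol is computed as the reaction energy of the cyano member, -14.7 kcal/mol as that of the trifluoroacetyl member: a difference of 9.4 kcal/mol, and the cyano member lies lower.

The difference, the trifluoroacetyl member's reaction energy less the cyano member's, is itself a reaction energy: that of a formal exchange, the trifluoroacetyl member's reaction run forwards and the cyano member's run backwards.

Between electronic energy and free energy the shifts in reaction energy are -2.0 kcal/mol for the cyano member, -1.4 kcal/mol for the trifluoroacetyl member; with its sign, the difference is +8.8 kcal/mol before and +9.4 kcal/mol after the change, 0.6 kcal/mol apart.

For this class the count runs over 368 pairs, which draw on 264 reactions: this change of the kind of energy shifts a reaction energy by 1.4 kcal/mol and the difference within a pair by 0.4 kcal/mol, median sizes; in eight pairs out of ten the difference changes by at most 0.7 kcal/mol; a lower member can be named in electronic energy in 303 pairs: in free energy the same member is lower in 290, the other in none, and the call is too close in 13; this pair is part of that count.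

In the case of one more pair from this class, carry the difference in electronic energy over unchanged; eight times out of ten the difference in free energy lies within 0.7 kcal/mol of that; the ranking is kept in 290 of 303 ranked pairs; the 0.4 kcal/mol of a difference compares with 1.4 kcal/mol for a reaction energy on its own: at least double; the accuracy of the harmonic treatment is not what these counts test.

Held against that rule, this pair's difference changes by 0.6 kcal/mol, within the rule's 0.7 kcal/mol; in electronic energy as in free energy, the lower reaction energy belongs to the cyano member.

How often such an estimate holds was counted on some computed cases of the class; for further cases it may hold less often.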